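Between `C#C[C-:6]=[O+:9][CH2:1]O` and `C#C[C:6](=[O:9])[CH2:1]O`, C1-O9 breaks and C1-C6 forms. C1 is a methylene carbon that carries a hydroxyl group; in the reactant it is bonded to O9, which is drawn with a positive formal charge. C6 is drawn with a negative formal charge, is double-bonded to O9 and bears the ethynyl group. In the product C1 is bonded to C6, O9 is a carbonyl oxygen, and the formal charges are gone. C1, C6 and O9 are the only reacting atoms, and at the transition state they form a ring of three atoms. Three questions arise from these structures. How long are the two changing bonds at the saddle point? How far has each come? How does the charge on O9 there compare with its value in the reactant?

The saddle point and the energies at ωB97X-D3/def2-TZVP are those of the data set of Grambow, Pattanaik and Green: electronic energies with zero-point energy in the gas phase, each side as the set optimised it. The set checked that the motion of the imaginary mode fits the bonds that change and reports no path followed down from the saddle point. Bond orders (Wiberg, IAO basis) and IAO charges are ours, at B3LYP-D3(BJ)/def2-SVP on the set's geometries, as is any energy named at that level. The set lists the step the other way round, so the barrier at the set's level is counted from the set's energies of the saddle point and of the side told here as the reactant.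

The reference values for the two distances are C1-O9 measuring 1.45 Å in the reactant and C1-C6 measuring 1.51 Å in the product. The optimised saddle point has C1-O9 at 1.96 Å and C1-C6 at 2.08 Å at the transition state. The bond orders that go with these distances are a bond order of 0.27 for C1-O9 and a bond order of 0.37 for C1-C6. Expressed as shares of the change, C1-O9 has made 75% of its change in bond order, and C1-C6 has made 37% of its change in bond order. On the two bonds side by side: at the transition state, C1-C6 is less advanced than C1-O9. The third edge of the ring shows a bond order of 1.68 for C6-O9 at the transition state. For the oxygen atom the calculation finds O9 with a charge of -0.24 e in the reactant and O9 with a charge of -0.43 e at the transition state. The migrating carbon appears as C1 with a charge of 0.16 e in the reactant and C1 with a charge of 0.15 e at the transition state. On the position of the saddle point, on average the two forming and breaking bonds stand at 56% of their change in bond order, and this is a central transition state.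

How high is the climb to this three-membered arrangement? The computed answer is a 46.4 kcal/mol barrier above the reactant. The comparison of the two sides yields a reaction energy that comes to -56.4 kcal/mol. The way back has a reverse barrier of 102.8 kcal/mol above the product.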